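Start with me at the reactant end of the path, where every bond stands as drawn on the left of this reaction: `O=[C:1]1[CH:9]=[C:2](c2ccccc2)[C@@H:8]1C1OCCO1>>O=[C:1]=[CH:9]/[C:2](c1ccccc1)=[CH:8]\C1OCCO1`. What do you see on the left? You see a four-membered ring that carries a carbonyl group. Its atoms, in order around the ring, are C1, C9, C2 and C8. C1 holds the carbonyl oxygen, and C9 and C2 share the double bond of the ring. Two groups hang on that ring, a phenyl group and a five-membered ring with two oxygen atoms in it. The phenyl group sits on C2. The oxygen-bearing ring sits on C8, which also keeps a hydrogen.

Now turn to the right-hand side. What has become of the four-membered ring? It is gone: C1 and C8 share no bond there. So exactly one bond breaks, and that is C1-C8. What happens to the others as drawn? C1-C9 rises to a double bond, and C1 now stands between C9 and the oxygen with a double bond on either side. C2-C8 rises to a double bond as well. C9-C2 drops to a single bond. The step drawn here, read from left to right, is an electrocyclic ring opening of a cyclobutenone to a vinylketene.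

Let us walk along the path. What follows is electronic energy at B3LYP-D3(BJ)/def2-SVP in the gas phase wherever nothing else is named, with each barrier counted from the minimum at the reactant end of the path. Bond orders are Wiberg bond orders in the IAO basis. The path runs in one stage.

Keep your eye on C1-C8, the bond between the carbonyl carbon and the atom bearing the oxygen-containing ring. At 24% of the stretch of the path in which the bonds change the electronic energy at B3LYP-D3(BJ)/def2-SVP in the gas phase is 17.0 kcal/mol above the minimum at the reactant end of the path, with C1-C8 at 1.83 Å (bond order 0.74).

How far along do we have to go for this bond to reach its midpoint? C1-C8 is half changed at 52% of the stretch of the path in which the bonds change.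

Where does the transition state lie? The transition state comes at 64% of that stretch. Judged by how far the bond change has come at the transition state, 66% (under 40% early, over 60% late), the transition state is late; the per cent of the stretch says where it lies on the way, which is another measure.

And how high is the climb to it? The calculation finds a 28.2 kcal/mol barrier in electronic energy above the minimum at the reactant end of the path at B3LYP-D3(BJ)/def2-SVP in the gas phase. Right beside it stands a 30.9 kcal/mol barrier in electronic energy above the minimum at the reactant end of the path at ωB97M-V/def2-TZVP//B3LYP-D3(BJ)/def2-SVP in the gas phase.

Go on past the saddle point and return to C1-C8, the one bond that breaks. At 75% of the stretch of the path in which the bonds change the electronic energy at B3LYP-D3(BJ)/def2-SVP in the gas phase is 27.3 kcal/mol above the minimum at the reactant end of the path, with C1-C8 at 2.31 Å (bond order 0.24). The point at 75% of that stretch is not the path's end: its energy stands 23.6 kcal/mol above the minimum at the product end of the path. The whole step carries a reaction energy in electronic energy between the minima at the two ends of the path at B3LYP-D3(BJ)/def2-SVP in the gas phase that comes to 3.7 kcal/mol.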